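The forecaster thought of a dipole on seeing `CC(C)/[CH:9]=[S+:4]/[O-:6].O=C[CH:8]=[CH2:7]>>CC(C)[C@@H:9]1[S:4][O:6][C@H:8](C=O)[CH2:7]1`. The step drawn here, read from left to right, is a 1,3-dipolar cycloaddition of a sulfine (a thiocarbonyl oxide) to an alkene. Partner A is `CC(C)/[CH:9]=[S+:4]/[O-:6]`, which bears S4, O6 and C9, and partner B is `[CH2:7]=[CH:8]C=O`, which bears C7 and C8.

I read the drawing before anything else. C9 carries the isopropyl group and a double bond to S4. S4 carries the positive charge and O6 the negative one. C7 is the methylene end of the alkene, and C8 carries the formyl group. Two bonds must form, C9-C7 and O6-C8. Closing them makes a five-membered ring of C9, S4, O6, C8 and C7.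

Next I take up the forecast, step by step. The forecaster reasoned that C9 was the nucleophilic end of the dipole and that C7 was the electrophilic end of the alkene. The carbon-carbon bond should therefore form ahead of the other. The forecaster judged O6 to be the less nucleophilic end and C8 the less electrophilic site. That bond should lag and should still be long at the saddle point. The forecaster reasoned that the ring closure would release energy, since two pi bonds would become two sigma bonds. The transition state should then come early. The forecaster judged the barrier from a reactive dipole meeting an electron-poor alkene.

Now I go to the computed saddle point. The calculation locates it with a single imaginary frequency of 369i cm-1. I take the carbon-carbon contact. The optimised structure has C9-C7 measuring 2.13 Å at the transition state. The forecast of 2.20 Å for C9-C7 came out 0.07 Å too long, which counts as a hit. Now the carbon-oxygen contact. Here I find O6-C8 measuring 2.29 Å. The forecast of 2.50 Å for O6-C8 came out 0.21 Å too long. Where do these two end up? The path closes on C9-C7 measuring 1.55 Å at the product end of the path and O6-C8 measuring 1.42 Å.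

Distance is one measure. I want a second one, for how far the bonding has come. For that I use bond orders, and the charges are IAO charges and the bond orders are of Wiberg's kind, in the IAO basis, at B3LYP-D3(BJ)/def2-SVP. At the saddle point I read C9-C7 with a bond order of 0.43 at the transition state and O6-C8 with a bond order of 0.24. Three other bonds take part. I note C9-S4 with a bond order of 1.29, C7-C8 with a bond order of 1.49 and S4-O6 with a bond order of 1.18. Then I set each forming bond against its own full change. C9-C7 stands at 42% of its change in bond order. O6-C8 stands at 24% of its change in bond order. On average the two forming bonds stand at 33% of their change in bond order. The blind forecast that the transition state would be early holds: the transition state is early.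

I check the imaginary mode too. C9-C7 makes up 66% of the stretching of the two forming bonds in the imaginary mode, and O6-C8 makes up 34% of the stretching of the two forming bonds in the imaginary mode. I trace the path from end to end. The path runs in one stage. Now the frontier orbitals of the two partners. The gap from the HOMO of partner B to the LUMO of partner A at B3LYP-D3(BJ)/def2-SVP, 5.2 eV, is larger than the gap from the HOMO of partner A to the LUMO of partner B at B3LYP-D3(BJ)/def2-SVP, 4.7 eV.

Only the energies remain. Barriers are counted from the separated molecules; unless something else is named they are given in electronic energy, in the gas phase, at ωB97M-V/def2-TZVP//B3LYP-D3(BJ)/def2-SVP. The path computed for this step runs through the endo saddle point. For the whole step I have a reaction energy of -34.0 kcal/mol in electronic energy between the separate, relaxed molecules of the two sides at ωB97M-V/def2-TZVP//B3LYP-D3(BJ)/def2-SVP in the gas phase. Two continuum checks come next. Going from the gas phase to the SMD (solvation model based on density) continuum model of acetonitrile at B3LYP-D3(BJ)/def2-SVP, in electronic energy, moves the barrier, counted from the separated molecules, by 0.6 kcal/mol, which counts as about the same. Going from the gas phase to the SMD (solvation model based on density) continuum model of toluene at B3LYP-D3(BJ)/def2-SVP, in electronic energy, moves the barrier, counted from the separated molecules, by 0.2 kcal/mol, which counts as about the same.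

Now the height itself. The barrier in electronic energy above the separated molecules in the gas phase, always with the saddle point and the minima on both sides as optimised at B3LYP-D3(BJ)/def2-SVP, comes to 7.4 kcal/mol at B3LYP-D3(BJ)/def2-SVP, 11.2 kcal/mol at M06-2X/6-31G(d), 14.6 kcal/mol at PBE0-D3(BJ)/def2-TZVP, 15.7 kcal/mol at ωB97X-D/6-311+G(d,p) and 19.0 kcal/mol at ωB97M-V/def2-TZVP. The blind forecast of 13.0 kcal/mol for the barrier in electronic energy above the separated molecules at ωB97M-V/def2-TZVP//B3LYP-D3(BJ)/def2-SVP in the gas phase came out 6.0 kcal/mol too low.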